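`[CH:3]#[N+:7][CH2-:6].C[C:5](C)=[N:4]C(F)(F)F`

One hydrogen on C3 gives way to a methyl group, and that is the whole difference between the two reactions. The hydrogen member is drawn as `[CH:3]#[N+:7][CH2-:6].C[C:5](C)=[N:4]C(F)(F)F>>C[C:5]1(C)[CH:3]=[N:7][CH2:6][N:4]1C(F)(F)F`. The methyl member starts from `C[C:3]#[N+:7][CH2-:6]`, meets the same partner `C[C:5](C)=[N:4]C(F)(F)F` and ends in `C[C:3]1=[N:7][CH2:6][N:4](C(F)(F)F)[C:5]1(C)C`. In each, C3-C5 and C6-N4 are the new bonds, C5-N4 drops to a single bond, C3-N7 drops from a triple to a double bond, and a five-membered ring closes.

Where does the change sit? The methyl group stands directly on C3, an atom that gains a bond. Three things have to be known before anything can be claimed. Does the barrier move at all, and in which direction? Does that direction depend on the level used? Which of the two new bonds differs between the transition states?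

Any energy needs its terms, and here the level is ωB97M-V/def2-TZVP//B3LYP-D3(BJ)/def2-SVP in the gas phase and the energies are given in electronic energy, unless something else is named; a barrier is counted from the separated molecules. For the swap of hydrogen for methyl, going from the hydrogen member to the methyl member lowers the barrier in electronic energy above the separated molecules at ωB97M-V/def2-TZVP//B3LYP-D3(BJ)/def2-SVP in the gas phase by 2.2 kcal/mol, from 1.8 kcal/mol to -0.4 kcal/mol. Does the ordering of the two members hang on the level used for the energies? The barrier in electronic energy above the separated molecules at B3LYP-D3(BJ)/def2-SVP in the gas phase for the methyl member, -3.7 kcal/mol, is lower than that for the hydrogen member, -1.0 kcal/mol.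

Any word on progress at the transition state needs a definition as well: the bond orders are of Wiberg's kind, in the IAO basis, at B3LYP-D3(BJ)/def2-SVP. C3 carries the new group. The bond to ask about next is C3-C5. How long is it in each member, and how long is its partner bond? The hydrogen member shows lengths of 2.14 Å for C3-C5 and 2.61 Å for C6-N4 at the transition state of the hydrogen member. The methyl member shows lengths of 2.17 Å for C3-C5 and 2.69 Å for C6-N4 at the transition state of the methyl member. Can anything be read into the gap in C3-C5? Set side by side, the two members are about the same in the C3-C5 distance, the mean share of their change in bond order that the two forming bonds have made and the synchronicity, all at the transition state. Now the other new bond, where a sceptic looks just as hard: C6-N4 at the transition state of the methyl member, 2.69 Å, is longer than that bond at the transition state of the hydrogen member, 2.61 Å.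

Which new bond has come further within each member? At the transition state of the hydrogen member, C3-C5 is further along than C6-N4, and C3-C5 is further along than C6-N4 at the transition state of the methyl member. And where on the path do the two saddle points lie? The transition state is early in both members.

Where does each reaction end? For the two ring products, the reaction energy in electronic energy between the separate, relaxed molecules of the two sides at ωB97M-V/def2-TZVP//B3LYP-D3(BJ)/def2-SVP in the gas phase for the methyl member, -69.4 kcal/mol, is lower than that for the hydrogen member, -67.0 kcal/mol.

Which distance at the transition state goes with the barrier in this pair?

In this pair the lower barrier in electronic energy above the separated molecules at ωB97M-V/def2-TZVP//B3LYP-D3(BJ)/def2-SVP in the gas phase goes with the longer C6-N4 distance at the transition state.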